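Two groups sit on the reacting atoms as drawn in `COC[C@@H:3]1[CH:8]=[C:1](C)[O:4]1>>COC/[CH:3]=[CH:8]\[C:1](C)=[O:4]`: a methoxymethyl group on C3 and a methyl group on C1. As drawn, from left to right, this step is a four-electron ring opening of a 2H-oxete. The reactant is a four-membered ring of C3, C8, C1 and O4, with a double bond between C1 and C8. C3 is a stereocentre, bonded to O4, C8, the methylene carbon of the methoxymethyl group and one hydrogen; C8 bears one hydrogen. The product is an open-chain unsaturated methyl ketone. O4-C3 breaks. C1-C8 drops to a single bond, C8-C3 rises to a double bond, and O4-C1 rises to a double bond, the carbonyl of the ketone. In the product C3 is no stereocentre, and the double bond between C3 and C8 is drawn cis, with C1 and the methoxymethyl group on the same side. The geometries are those optimised in the gas phase, and a solvent model enters by single-point energies on them; every barrier here is an electronic energy at B3LYP-D3(BJ)/def2-SVP; barriers are heights above the reactant at its lowest located minimum. For this step a barrier of 26.4 kcal/mol in a conductor-like polarizable continuum model of acetonitrile stands beside one of 26.5 kcal/mol in the SMD (solvation model based on density) continuum model of acetonitrile; that makes a shift of +0.1 kcal/mol. Across the 318 steps counted in this class, the same change of model shifts the barrier by +0.3 kcal/mol in the median, and by +0.1 kcal/mol to +0.5 kcal/mol in eight of ten; this step, itself counted, lies at the lower edge of that span. Should a further step of the class come up, its barrier in the conductor-like model of acetonitrile plus 0.3 kcal/mol stands for the one in the SMD model of acetonitrile, plus or minus 0.2 kcal/mol (so far does the span reach from its median); such a margin leaves each model's own error aside; with 0.2 kcal/mol of margin on 0.3 kcal/mol, eight cases of ten share the sign of the shift, while its size runs from +0.1 kcal/mol to +0.5 kcal/mol. On the present step 26.4 kcal/mol plus 0.3 kcal/mol comes out at 26.7 kcal/mol; in the SMD model of acetonitrile the calculation finds 26.5 kcal/mol; the two lie 0.2 kcal/mol apart, inside the margin; the barrier in the conductor-like model of acetonitrile, left as it is, lies 0.1 kcal/mol from the value computed in the SMD model of acetonitrile: nearer than the rule's estimate.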